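`COC(=O)[CH:6]=[N+:8]=[N-:5].CO[C:7]#[CH:1]>>COC(=O)[C@H:6]1[N:8]=[N:5][C:7](OC)=[CH:1]1`

`O=S(=O)(c1ccccc1)[CH:6]=[N+:8]=[N-:5].CO[C:7]#[CH:1]>>CO[C:7]1=[CH:1][C@H:6](S(=O)(=O)c2ccccc2)[N:8]=[N:5]1`

One class holds both reactions shown: taken from left to right as drawn, either one is a 1,3-dipolar cycloaddition of a diazo compound to an alkyne.

Both the methoxycarbonyl member and the phenylsulfonyl member start from the same alkyne, `CO[C:7]#[CH:1]`, which has its methoxy group on C7 and a hydrogen on C1. Beside it on the left-hand side stands a diazo compound with the chain C6, N8, N5: `COC(=O)[CH:6]=[N+:8]=[N-:5]` in the methoxycarbonyl member, `O=S(=O)(c1ccccc1)[CH:6]=[N+:8]=[N-:5]` in the phenylsulfonyl member. On the right-hand side each member has a single molecule, `COC(=O)[C@H:6]1[N:8]=[N:5][C:7](OC)=[CH:1]1` and `CO[C:7]1=[CH:1][C@H:6](S(=O)(=O)c2ccccc2)[N:8]=[N:5]1` respectively, and it holds a ring of five atoms, running C6, N8, N5, C7, C1 and back to C6. Two bonds stand on the right-hand side that the left-hand side does not have, and they are the same in both members: C6-C1 forms and N5-C7 forms. C6-N8 drops to a single bond, and C1-C7 drops from a triple to a double bond. The plus charge on N8 and the minus charge on N5 are gone on the right-hand side. The one group that changes from member to member is the group on C6: a methoxycarbonyl group, bonded through its carbonyl carbon, or a phenylsulfonyl group, bonded through sulfur. On the left-hand side it sits on C6, the carbon end of the diazo chain, and on the right-hand side on the same C6, now a ring atom bonded to N8 and C1.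

Lower means further towards the negative; at 1.0 kcal/mol or less apart, two reaction energies are too close to call; right-hand side less left-hand side, taken between the separate, relaxed molecules of the two sides: that is either member's reaction energy; reactants and products keep the structures optimised at B3LYP-D3(BJ)/def2-SVP, at whichever level their energy is computed; the four reaction energies are electronic energies, computed for the gas phase.

The methoxycarbonyl member's reaction energy at B3LYP-D3(BJ)/def2-SVP amounts to -55.1 kcal/mol, the phenylsulfonyl member's to -67.3 kcal/mol; the difference comes to 12.2 kcal/mol, and the lower value belongs to the phenylsulfonyl member.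

At B3LYP-D3(BJ)/def2-TZVP the methoxycarbonyl member shows a reaction energy of -49.9 kcal/mol, the phenylsulfonyl member one of -59.4 kcal/mol, so that the phenylsulfonyl member lies 9.5 kcal/mol lower.

Subtracting the methoxycarbonyl member's reaction energy from the phenylsulfonyl member's gives the energy of a formal exchange: the phenylsulfonyl member's reaction forwards, the methoxycarbonyl member's backwards.

On going from B3LYP-D3(BJ)/def2-SVP to B3LYP-D3(BJ)/def2-TZVP the reaction energy of the methoxycarbonyl member shifts by +5.2 kcal/mol, the one of the phenylsulfonyl member by +7.9 kcal/mol; with its sign, the difference is -12.2 kcal/mol before and -9.5 kcal/mol after the change, 2.7 kcal/mol apart.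

The count for this class covers 566 pairs built from 491 reactions: the median sizes are 5.3 kcal/mol for the shift of a reaction energy and 0.6 kcal/mol for the change of a difference; in eight pairs out of ten the change stays at 1.2 kcal/mol or less; a lower member can be named at B3LYP-D3(BJ)/def2-SVP in 448 pairs: at B3LYP-D3(BJ)/def2-TZVP the same member is lower in 390, the other in 3, and the call is too close in 55; the pairs counted for the class include this pair.

If a pair is a new one of this class, the difference at B3LYP-D3(BJ)/def2-SVP serves as the estimate at B3LYP-D3(BJ)/def2-TZVP, to within 1.2 kcal/mol eight times out of ten; of the 448 ranked pairs the ranking survives in 390; a difference changes by 0.6 kcal/mol in the median, a reaction energy on its own shifts by 5.3 kcal/mol: at least twice as much; what is measured is the change of level, not the error of either level.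

This pair's own difference changes by 2.7 kcal/mol between the two settings, outside the rule's 1.2 kcal/mol; at B3LYP-D3(BJ)/def2-SVP as at B3LYP-D3(BJ)/def2-TZVP, the lower reaction energy belongs to the phenylsulfonyl member.

How often such an estimate holds was counted on some computed cases of the class; for further cases it may hold less often.

B3LYP-D3(BJ)/def2-TZVP puts the reaction energies too high: on the same geometries ωB97M-V/def2-TZVP gives -58.5 kcal/mol for the methoxycarbonyl member and -66.0 kcal/mol for the phenylsulfonyl member.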